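`c1coc(/[CH:4]=[CH:2]/[CH:3]=[CH2:1])c1.C/[CH:9]=[CH:6]\C=O`

The bonds to be made are C1-C9 and C4-C6, in the step `c1coc(/[CH:4]=[CH:2]/[CH:3]=[CH2:1])c1.C/[CH:9]=[CH:6]\C=O>>C[C@H:9]1[CH2:1][CH:3]=[CH:2][C@H:4](c2ccco2)[C@H:6]1C=O`. The step drawn here, read from left to right, is a Diels-Alder reaction. C1 and C4 are the two ends of the diene chain, which bears the furan ring on C4; C9 carries the methyl group and C6 the formyl group. C1-C3, C2-C4 and C9-C6 each drop to a single bond, and C3-C2 rises to a double bond. At the transition state the reacting atoms form a ring of six atoms, and its shape is exo, with the formyl group s-cis to the reacting C9-C6 double bond.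

How high is the barrier of this saddle point? Which number is meant by that word: in which kind of energy, and counted from where? Unless something else is named, barriers are counted from the separated molecules and given in electronic energy, in the gas phase, at ωB97M-V/def2-TZVP//B3LYP-D3(BJ)/def2-SVP. On that convention the step faces a barrier that comes to 18.5 kcal/mol above the separated molecules, in electronic energy at ωB97M-V/def2-TZVP//B3LYP-D3(BJ)/def2-SVP in the gas phase.

The kinds of energy can now be taken in turn. With zero-point energy the step shows a barrier that comes to 20.5 kcal/mol above the separated molecules, in electronic energy with zero-point energy at ωB97M-V/def2-TZVP//B3LYP-D3(BJ)/def2-SVP in the gas phase. Enthalpy is the next kind, and it brings a barrier that comes to 19.6 kcal/mol above the separated molecules, in enthalpy at ωB97M-V/def2-TZVP//B3LYP-D3(BJ)/def2-SVP in the gas phase. The free energy of activation is the free-energy difference between the saddle point and the starting state, the quantity that enters the rate constant of the step. In the plain harmonic treatment the step has a barrier that comes to 33.8 kcal/mol above the separated molecules, in free energy (harmonic, 1 atm) at ωB97M-V/def2-TZVP//B3LYP-D3(BJ)/def2-SVP in the gas phase. The treatment of the low modes is the next setting, and Grimme's form of it gives a barrier that comes to 34.6 kcal/mol above the separated molecules, in free energy (low modes after Grimme, 1 atm) at ωB97M-V/def2-TZVP//B3LYP-D3(BJ)/def2-SVP in the gas phase. The standard state is the remaining choice. For the harmonic treatment the step then has a barrier that comes to 31.9 kcal/mol above the separated molecules, in free energy (harmonic, 1 M) at ωB97M-V/def2-TZVP//B3LYP-D3(BJ)/def2-SVP in the gas phase. For the low modes the same choice gives a barrier that comes to 32.7 kcal/mol above the separated molecules, in free energy (low modes after Grimme, 1 M) at ωB97M-V/def2-TZVP//B3LYP-D3(BJ)/def2-SVP in the gas phase.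

From where is all this counted? Every figure so far stands on the separated molecules. The reactant end of the path, however, is a minimum of its own, the complex of the two partners. Counted from it, the step has a barrier that comes to 20.4 kcal/mol above the complex of the two partners, in electronic energy at ωB97M-V/def2-TZVP//B3LYP-D3(BJ)/def2-SVP in the gas phase. The free-energy count from that minimum gives a barrier that comes to 23.7 kcal/mol above the complex of the two partners, in free energy (low modes after Grimme, 1 M) at ωB97M-V/def2-TZVP//B3LYP-D3(BJ)/def2-SVP in the gas phase.

Where does the step lead? The step delivers a -37.9 kcal/mol reaction energy between the minima at the two ends of the path, in electronic energy at ωB97M-V/def2-TZVP//B3LYP-D3(BJ)/def2-SVP in the gas phase. The geometry calculation delivers a -30.4 kcal/mol reaction energy between the minima at the two ends of the path, in electronic energy at B3LYP-D3(BJ)/def2-SVP in the gas phase.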